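Start with what the forecaster could see, and what it could not. It had the drawn structures, the list of bonds that change, the method and the medium. It had no number from the calculation. You are in the same position for a moment, so look at the reactant with me: `C[C:4](=O)[CH2:1][CH2:7]C(N)O`. The carbonyl carbon C4 carries a methyl group and is joined to the methylene carbon C1. C1 is joined to C7, and C7 carries H7 and the carbon with the amino and hydroxy groups. The products are `NC(O)[CH:7]=[CH2:1]` and `C[CH:4]=O`.

What has to happen? C4-H7 forms. C7-H7 breaks. C1-C4 breaks. C7-C1 rises to a double bond. Which atoms take part? H7, C7, C1 and C4, and these reacting atoms form a ring of four atoms at the transition state.

Now the reasoning from the structures alone. The forecaster reasoned that a hydrogen shift across four centres, coupled to the cleavage of a carbon-carbon bond, should be very costly. It thought that the migrating hydrogen would have to bridge two carbons with poor orbital overlap in the small ring. The forecaster judged that the substituents would change this only slightly. On the position of the saddle point, the forecaster argued that strong single bonds would be traded for a weaker pi bond, so the transition state should lie toward the product side. The hydrogen was expected to stand somewhat closer to C4 than to C7.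

Where does the hydrogen stand in the optimised structure? Take the new bond as your starting point. The saddle point has C4-H7 at 1.21 Å at the transition state, and the same bond ends as C4-H7 at 1.12 Å at the product end of the path. On that distance, the blind forecast of 1.35 Å for C4-H7 at the transition state is 0.14 Å longer than the calculated value and counts as a hit.

And the bond that H7 leaves? It starts as C7-H7 at 1.10 Å at the reactant end of the path, and the calculation finds C7-H7 at 1.66 Å at the transition state. The forecast of 1.45 Å for C7-H7 is 0.21 Å shorter than the calculated value.

The carbon-carbon bond is the third one to look at. You find C1-C4 at 1.52 Å at the reactant end of the path and then C1-C4 at 1.73 Å at the transition state.

How far has each bond come? A word on the bookkeeping: charges are IAO charges and bond orders are Wiberg bond orders in the IAO basis, at B3LYP-D3(BJ)/def2-SVP. With that settled, C4-H7 has covered 72% of the way to its product bond order at the transition state, and C7-H7 has covered 79% of the way to its product bond order. For the cleavage of the skeleton, C1-C4 has covered 34% of the way to its product bond order. The bond between C7 and C1 shows a bond order of 1.20 for C7-C1. Over the set, on average the three forming and breaking bonds stand at 62% of their change in bond order. As for where the saddle point lies on the path, the blind forecast that the transition state would be late holds: this is a late transition state.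

What moves at the top of the barrier? The structure has a single imaginary frequency of 907i cm-1. Within that motion, of the stretching of the three forming and breaking bonds in the imaginary mode, C7-H7 makes up 71%.

That leaves the height. One convention before the number: unless something else is named, an energy here is an electronic energy at ωB97M-V/def2-TZVP on geometries from B3LYP-D3(BJ)/def2-SVP in the gas phase, and a barrier is counted from the minimum at the reactant end of the path. The end points are separated by a reaction energy of 26.0 kcal/mol in electronic energy between the minima at the two ends of the path at ωB97M-V/def2-TZVP//B3LYP-D3(BJ)/def2-SVP in the gas phase. For the climb itself the computation yields a barrier in electronic energy above the minimum at the reactant end of the path at ωB97M-V/def2-TZVP//B3LYP-D3(BJ)/def2-SVP in the gas phase that comes to 75.7 kcal/mol. Set against this value, the blind forecast of 75.0 kcal/mol for the barrier in electronic energy above the minimum at the reactant end of the path at ωB97M-V/def2-TZVP//B3LYP-D3(BJ)/def2-SVP in the gas phase lies 0.7 kcal/mol under the calculated value and counts as a hit.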